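Question: how high is the barrier for the fragmentation `[H]/N=[CH:2]\[C:5](N)=[C:7](\O)[O:4]C>>[H]/N=[CH:2]\[O:4]C.N[C:5]#[C:7]O`, and how does the number depend on the level at which it is evaluated?

Answer. Start from the reactant `[H]/N=[CH:2]\[C:5](N)=[C:7](\O)[O:4]C` as drawn. C2 is the carbon of an imine group; it carries one hydrogen and is joined to C5. C5 bears an amino group and is doubly bonded to C7. C7 carries a hydroxyl group and the methoxy oxygen O4. The products are `[H]/N=[CH:2]\[O:4]C`, in which O4 with its methyl group sits on C2, and the alkyne `N[C:5]#[C:7]O`, which keeps the amino group on C5 and the hydroxyl group on C7.

From this the bond changes can be read directly. The bond C2-O4 forms. The bond C5-C2 breaks, and the bond C7-O4 breaks. The double bond C7-C5 of the reactant is drawn as a triple bond in the alkyne. The methoxy group therefore passes from C7 to C2 while the imine carbon is released from C5. At the saddle point the reacting atoms C2, C5, C7 and O4 form a ring of four atoms.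

What remains open are the energies. How high is the saddle point above the reactant minimum? What do the other levels give for the same step? A convention comes before any number: energies are given in electronic energy at B3LYP-D3(BJ)/def2-SVP in the gas phase, unless something else is named, and a barrier is counted from the minimum at the reactant end of the path. The saddle point and the minima on both sides were optimised at that level, and every other level is a single point on those structures.

As for the height of the saddle point, the barrier in electronic energy above the minimum at the reactant end of the path in the gas phase, always with the saddle point and the minima on both sides as optimised at B3LYP-D3(BJ)/def2-SVP, comes to 88.8 kcal/mol at B3LYP-D3(BJ)/def2-SVP, 94.9 kcal/mol at M06-2X/def2-TZVP and 92.1 kcal/mol at ωB97M-V/def2-TZVP.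

The reaction energies come next. The geometry's own level yields a 41.3 kcal/mol reaction energy in electronic energy between the minima at the two ends of the path at B3LYP-D3(BJ)/def2-SVP in the gas phase. The second level in the series returns a 39.4 kcal/mol reaction energy in electronic energy between the minima at the two ends of the path at M06-2X/def2-TZVP//B3LYP-D3(BJ)/def2-SVP in the gas phase. The third has a 41.5 kcal/mol reaction energy in electronic energy between the minima at the two ends of the path at ωB97M-V/def2-TZVP//B3LYP-D3(BJ)/def2-SVP in the gas phase.

Now the shifts of the barrier against the geometry's own level, in the same order. Going from B3LYP-D3(BJ)/def2-SVP to M06-2X/def2-TZVP//B3LYP-D3(BJ)/def2-SVP, in electronic energy in the gas phase, raises the barrier, counted from the minimum at the reactant end of the path, by 6.2 kcal/mol. Going from B3LYP-D3(BJ)/def2-SVP to ωB97M-V/def2-TZVP//B3LYP-D3(BJ)/def2-SVP, in electronic energy in the gas phase, raises the barrier, counted from the minimum at the reactant end of the path, by 3.3 kcal/mol.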